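The bonds to be made and broken stand in the reaction as drawn, `C[S@:3](=[O:5])[S:8][CH2:7]c1cccc(C(F)(F)F)c1>>C[S:3][OH:5].FC(F)(F)c1cccc([CH:7]=[S:8])c1`: H7-O5 forms, while H7-C7 and S8-S3 break. As drawn, from left to right, this step is a syn elimination of a thiosulfinate over five centres, giving a thiocarbonyl compound and a sulfenic acid. The reactant holds two sulfur atoms joined to each other. S3 carries a methyl group and a doubly bonded O5, and it is drawn as a stereocentre. S8 has single bonds to S3 and to C7. C7 is a benzylic methylene carbon: it bears two hydrogens, H7 among them, and a six-membered aromatic ring, and that ring has a trifluoromethyl group meta to C7. Along the chain of the reactant, S3 and S8 stand between O5 and C7, and H7 passes from C7 to O5 across that span. At the saddle point the reacting atoms S3, O5, H7, C7 and S8 form a ring of five atoms. The products are two separate molecules. In the sulfenic acid `C[S:3][OH:5]`, S3-O5 drops to a single bond and O5 now bears the former H7, while S3 has the methyl group and O5 as its two neighbours. In the thiocarbonyl compound `FC(F)(F)c1cccc([CH:7]=[S:8])c1`, C7-S8 rises to a double bond, C7 now bears one hydrogen beside the aromatic ring, and S8 is a terminal sulfur. The geometries come from B3LYP-D3(BJ)/def2-SVP; the barriers, electronic energies in the gas phase, count from the reactant at its lowest located minimum. +2.2 kcal/mol: by so much this step's barrier moves from M06-2X/def2-TZVP, 23.4 kcal/mol, to ωB97M-V/def2-TZVP, 25.6 kcal/mol. Computed alike, 96 steps of its class show a median move of +2.1 kcal/mol; the middle eight tenths reach from +1.8 kcal/mol to +2.2 kcal/mol: this step lies at the upper edge of that span. On a next step computed alike the M06-2X/def2-TZVP barrier and the class's median together estimate the barrier that ωB97M-V/def2-TZVP would give, allowance 0.3 kcal/mol: for eight of ten or more of the counted steps the allowance was enough. For this step the sum of 23.4 kcal/mol and the median is 25.5 kcal/mol; the barrier at ωB97M-V/def2-TZVP is 25.6 kcal/mol, 0.1 kcal/mol away, within the allowance; without the median the distance is 2.2 kcal/mol. This step belongs to the 96 steps counted.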